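Look at one group, class: the imine `C[C:1](C)=[N:9]C(F)(F)F` carries a trifluoromethyl group on N9, and the imine `CC(C)=NCC#N` carries a cyanomethyl group on the same nitrogen. Everything else stays put. The dipole `C=[N+]([O-])C1CC1` is the partner in both cases, and here are the two reactions as drawn: `C1CC1[N+:6](=[CH2:5])[O-:7].C[C:1](C)=[N:9]C(F)(F)F>>C[C:1]1(C)[O:7][N:6](C2CC2)[CH2:5][N:9]1C(F)(F)F` and `C1CC1[N+:6](=[CH2:5])[O-:7].C[C:1](C)=[N:9]CC#N>>C[C:1]1(C)[O:7][N:6](C2CC2)[CH2:5][N:9]1CC#N`.

What can you read off these drawings? C5 of the dipole bonds to N9 and O7 bonds to C1, so C5-N9 and O7-C1 form and a ring of five atoms closes. C5-N6 drops to a single bond, and N9-C1 drops to a single bond. Where does the varied group sit? Directly on N9, an atom that gains a bond. That opens several questions. Does the change of group touch the barrier, and by how much? Which of the new bonds shows a difference, if either does? Does the end of the step shift too? Take them one at a time.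

Start with the height of the barrier. For everything that comes, the level is ωB97M-V/def2-TZVP//B3LYP-D3(BJ)/def2-SVP in the gas phase, the energies are given in electronic energy and a barrier is counted from the separated molecules, unless something else is named. Exchange the group on N9 and from the trifluoromethyl member to the cyanomethyl member the barrier in electronic energy above the separated molecules at ωB97M-V/def2-TZVP//B3LYP-D3(BJ)/def2-SVP in the gas phase goes up by 5.3 kcal/mol, from 6.9 kcal/mol to 12.2 kcal/mol.

Now go inside the transition states. In each member the calculation has the reacting atoms in a ring of five atoms, endo in shape. What has happened to the bonds there? Before you look at them: by bond order is meant the Wiberg bond order in the IAO basis, at B3LYP-D3(BJ)/def2-SVP.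

The group stands on N9. The bond to ask about now is C5-N9, the new bond at that nitrogen. How far has it come in each member, and how evenly do the two new bonds form? The two members are about the same in the mean share of their change in bond order that the two forming bonds have made, the share of its change in bond order that C5-N9 has made and the synchronicity, all at the transition state.

Then cross to the other end of the imine. What about O7-C1, the new bond at C1? On this bond, the share of its change in bond order that O7-C1 has made at the transition state of the trifluoromethyl member, 50%, is larger than that at the transition state of the cyanomethyl member, 42%.

And where does each transition state stand on the path between its two ends? The transition state is central in both members.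

Where does the step end, once the ring is closed? The reaction energy in electronic energy between the separate, relaxed molecules of the two sides at ωB97M-V/def2-TZVP//B3LYP-D3(BJ)/def2-SVP in the gas phase for the cyanomethyl member, -26.7 kcal/mol, is higher than that for the trifluoromethyl member, -28.2 kcal/mol.

One question remains: what do the two barriers look like at the level used for the geometries? The barrier in electronic energy above the separated molecules at B3LYP-D3(BJ)/def2-SVP in the gas phase for the trifluoromethyl member, 2.6 kcal/mol, is lower than that for the cyanomethyl member, 6.7 kcal/mol.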